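The 4-bromophenyl member is drawn as `Brc1ccc([S@:3]([S:6][CH3:4])=[O:2])cc1>>[CH2:4]=[S:6].Brc1ccc([S:3][OH:2])cc1`, and the 2-furyl member as `c1coc([S@@:3]([S:6][CH3:4])=[O:2])c1>>[CH2:4]=[S:6].c1coc([S:3][OH:2])c1`. One class holds both reactions shown: taken from left to right as drawn, either one is a syn elimination of a thiosulfinate over five centres, giving a thiocarbonyl compound and a sulfenic acid.

Both the 4-bromophenyl member and the 2-furyl member have a single thiosulfinate on the left-hand side: S3 bears O2 and is bonded to S6, and S6 bears the methyl carbon C4, one of whose hydrogens is H4. On the right-hand side stand two molecules: the thiocarbonyl compound of C4 and S6, and the sulfenic acid, in which S3 bears O2 and O2 bears the former H4. The changes between the two sides are the same in both members. H4-O2 forms. H4-C4 breaks, and S6-S3 breaks. C4-S6 rises to a double bond. The double bond drawn from sulfur to oxygen on the left-hand side is a single bond on the right-hand side. The one group that is changed is the group on S3: a 4-bromophenyl ring in the 4-bromophenyl member, a 2-furyl ring in the 2-furyl member. On the left-hand side this group sits directly on S3, an atom whose bonds change, joined through one ring carbon. On the right-hand side it sits on S3 of the sulfenic acid, and the thiocarbonyl compound carries no part of it.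

The structures of reactants and products were optimised once, in the gas phase, and both media use them; lower means more negative or less positive, and a lower member is named only where the two differ by more than 1.0 kcal/mol; for both members the reaction energy is taken between the separate, relaxed molecules of the two sides, right-hand side less left-hand side; the level B3LYP-D3(BJ)/def2-SVP and electronic energy are common to the four reaction energies. The 4-bromophenyl member's reaction energy in the gas phase amounts to 20.7 kcal/mol, the 2-furyl member's to 16.2 kcal/mol: the 2-furyl member is lower in reaction energy by 4.5 kcal/mol. In a conductor-like polarizable continuum model of acetonitrile the reaction energy of the 4-bromophenyl member is 18.4 kcal/mol and that of the 2-furyl member 14.0 kcal/mol; the difference comes to 4.4 kcal/mol, and the lower value belongs to the 2-furyl member. Subtracting the 4-bromophenyl member's reaction energy from the 2-furyl member's gives the energy of a formal exchange: the 2-furyl member's reaction forwards, the 4-bromophenyl member's backwards. From the gas phase to the conductor-like model of acetonitrile, -2.3 kcal/mol is the shift of the 4-bromophenyl member's reaction energy and -2.2 kcal/mol that of the 2-furyl member's; that takes the difference from -4.5 kcal/mol to -4.4 kcal/mol: a change of 0.1 kcal/mol. In this class, where 82 pairs of 64 reactions are counted, this change of medium shifts a reaction energy by 2.2 kcal/mol and the difference within a pair by 0.5 kcal/mol, median sizes; in eight pairs out of ten the difference changes by at most 1.1 kcal/mol; ranking is possible in the gas phase for 65 pairs: in the conductor-like model of acetonitrile the ranking comes out the same in 60, opposite in none, too close to call in 5; this pair is one of the pairs counted for the class. If a further pair from the class is to be judged, no correction is applied: the difference in the gas phase is taken over in the conductor-like model of acetonitrile, and eight times out of ten that misses by 1.1 kcal/mol or less; in 60 of the 65 ranked pairs the lower member stays the same; for a single reaction energy the median shift is 2.2 kcal/mol: at least twice a difference's 0.5 kcal/mol; whether the continuum model is right in itself, these counts do not say. For this pair the rule is off by 0.1 kcal/mol, a miss within the 1.1 kcal/mol that covers eight pairs in ten; in the gas phase as in the conductor-like model of acetonitrile, the lower reaction energy belongs to the 2-furyl member.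

How often such an estimate holds was counted on some computed cases of the class; for further cases it may hold less often.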